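Question: how does the addition `Br[C:7]#[N+:9][O-:5].CC(C)C(=O)[CH:8]=[CH2:6]>>CC(C)C(=O)[C@@H:8]1[O:5][N:9]=[C:7](Br)[CH2:6]1` run, what does its transition state look like, and how high is its barrier?

Begin with the drawn structures. Partner A is `[O-:5][N+:9]#[C:7]Br`, which bears O5, C7 and N9, and partner B is `[CH2:6]=[CH:8]C(=O)C(C)C`, which bears C6 and C8. In partner A, C7 carries the bromine atom and is joined to N9, which is joined to O5; N9 has a formal positive charge and O5 a formal negative one. In partner B, C6 is an unsubstituted methylene end, and C8 carries the ketone group, whose other side bears an isopropyl group. To reach the product `CC(C)C(=O)[C@H:8]1[CH2:6][C:7](Br)=[N:9][O:5]1`, C7-C6 forms and O5-C8 forms, so a ring closes. The triple bond C7-N9 drops to a double bond. The double bond C6-C8 drops to a single bond.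

From the structures alone, the forecaster mistook the carbon end of the dipole for its more nucleophilic end, which in a nitrile oxide is the oxygen. On that premise it reasoned that this carbon would reach the electrophilic terminal carbon of the conjugated alkene ahead of the oxygen closing onto the substituted carbon. The new carbon-carbon contact was therefore expected to be the shorter of the two at the transition state, and the carbon-carbon bond was expected to be the further along. For the barrier, the forecaster assumed a large entropic penalty for bringing two molecules together. The forecaster thought that the ketone on the alkene and the halogen on the dipole would leave the usual value for such additions roughly in place.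

Now the transition state, whose reacting atoms form a ring of five atoms, with the ketone's carbonyl group s-cis to the reacting double bond C6-C8. The optimised structure has lengths of 2.24 Å for C7-C6 and 2.48 Å for O5-C8 at the transition state. On the carbon-carbon distance, the forecast of 2.20 Å for C7-C6 was 0.04 Å too short, which counts as a hit. The forecast of 2.50 Å for O5-C8 was 0.02 Å too long, which counts as a hit. How do the two closures follow each other on the way to the product? In the calculation the path has a single stage, and along the path O5-C8 lags behind C7-C6. To describe the bonding at the saddle point itself a convention is needed: bond orders are Wiberg bond orders in the IAO basis and charges are IAO charges, at B3LYP-D3(BJ)/def2-SVP. By that measure the bond order of O5-C8 at the transition state, 0.15, is smaller than that of C7-C6, 0.27. As to progress at that point, the blind forecast that C7-C6 would be further along than O5-C8 at the transition state has the numbers leaning in its favour: they put C7-C6 ahead, though not by enough on every measure for a firm call.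

What remains is the height of the climb. The convention for energies comes in here: unless something else is named, an energy here is a free energy (harmonic, 1 M) at ωB97M-V/def2-TZVP on geometries from B3LYP-D3(BJ)/def2-SVP in the gas phase, and a barrier is counted from the separated molecules. The calculation finds a 16.6 kcal/mol barrier in free energy (harmonic, 1 M) above the separated molecules at ωB97M-V/def2-TZVP//B3LYP-D3(BJ)/def2-SVP in the gas phase. Regarding this height, the blind forecast of 22.0 kcal/mol for the barrier in free energy (harmonic, 1 M) above the separated molecules at ωB97M-V/def2-TZVP//B3LYP-D3(BJ)/def2-SVP in the gas phase was 5.4 kcal/mol too high.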